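`COC/[CH:8]=[CH:2]/[CH:7]=[CH2:5].N#C/[CH:6]=[CH:3]/Cl`

Let us draw the ring of six atoms in which everything happens: C5, C7, C2, C8 from the diene `[CH2:5]=[CH:7]/[CH:2]=[CH:8]/COC`, and C3, C6 from its partner `N#C/[CH:6]=[CH:3]/Cl`. The methoxymethyl group hangs on C8, the chlorine on C3, the cyano group on C6. Reading the product `COC[C@H:8]1[CH:2]=[CH:7][CH2:5][C@@H:6](C#N)[C@@H:3]1Cl` against the two reactants, C5-C6 forms and C8-C3 forms. C5-C7 drops to a single bond, C2-C8 drops to a single bond and C6-C3 drops to a single bond, while C7-C2 rises to a double bond. The transition state we have is the endo one.

Now, how high is the barrier? And which number do we mean when we say that word? We need a convention on the board, and ours is this: what follows is electronic energy at ωB97M-V/def2-TZVP on geometries from B3LYP-D3(BJ)/def2-SVP in the gas phase wherever nothing else is named, with each barrier counted from the separated molecules.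

With that fixed, we write down a barrier of 18.1 kcal/mol in electronic energy above the separated molecules at ωB97M-V/def2-TZVP//B3LYP-D3(BJ)/def2-SVP in the gas phase. This is the bare number, and we walk away from it one kind of energy at a time. With the vibrational ground state counted in, the same saddle point shows a barrier of 20.1 kcal/mol in electronic energy with zero-point energy above the separated molecules at ωB97M-V/def2-TZVP//B3LYP-D3(BJ)/def2-SVP in the gas phase. The enthalpy of activation is the enthalpy of the transition state minus that of the reactants, thermal contributions included. For our cycloaddition it comes out as a barrier of 19.2 kcal/mol in enthalpy above the separated molecules at ωB97M-V/def2-TZVP//B3LYP-D3(BJ)/def2-SVP in the gas phase.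

What does the free energy do to the picture? On the geometry's own level, going from electronic energy to free energy (harmonic, 1 atm) at B3LYP-D3(BJ)/def2-SVP in the gas phase raises the barrier, counted from the separated molecules, by 15.5 kcal/mol. On our board that step leads to a barrier of 33.6 kcal/mol in free energy (harmonic, 1 atm) above the separated molecules at ωB97M-V/def2-TZVP//B3LYP-D3(BJ)/def2-SVP in the gas phase. Treating the low modes differently, we get a barrier of 34.3 kcal/mol in free energy (low modes after Grimme, 1 atm) above the separated molecules at ωB97M-V/def2-TZVP//B3LYP-D3(BJ)/def2-SVP in the gas phase.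

Next we keep the geometries and change only the level. Side by side, the barrier in electronic energy above the separated molecules in the gas phase, always with the saddle point and the minima on both sides as optimised at B3LYP-D3(BJ)/def2-SVP, comes to 11.3 kcal/mol at B3LYP-D3(BJ)/def2-SVP, 9.8 kcal/mol at PBE0-D3(BJ)/def2-SVP, 13.6 kcal/mol at PBE0-D3(BJ)/def2-TZVP, 20.3 kcal/mol at ωB97X-D/def2-TZVP and 18.1 kcal/mol at ωB97M-V/def2-TZVP. Against the level of the geometry itself, going from B3LYP-D3(BJ)/def2-SVP to PBE0-D3(BJ)/def2-SVP//B3LYP-D3(BJ)/def2-SVP, in electronic energy in the gas phase, lowers the barrier, counted from the separated molecules, by 1.5 kcal/mol. With the same functional in the other basis, going from B3LYP-D3(BJ)/def2-SVP to PBE0-D3(BJ)/def2-TZVP//B3LYP-D3(BJ)/def2-SVP, in electronic energy in the gas phase, raises the barrier, counted from the separated molecules, by 2.3 kcal/mol. And for the remaining comparison, going from B3LYP-D3(BJ)/def2-SVP to ωB97X-D/def2-TZVP//B3LYP-D3(BJ)/def2-SVP, in electronic energy in the gas phase, raises the barrier, counted from the separated molecules, by 9.0 kcal/mol.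

One choice is still open on the board, the standard state. With the Grimme treatment we write a barrier of 32.4 kcal/mol in free energy (low modes after Grimme, 1 M) above the separated molecules at ωB97M-V/def2-TZVP//B3LYP-D3(BJ)/def2-SVP in the gas phase. And with the harmonic treatment our endo saddle point has a barrier of 31.7 kcal/mol in free energy (harmonic, 1 M) above the separated molecules at ωB97M-V/def2-TZVP//B3LYP-D3(BJ)/def2-SVP in the gas phase.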